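Exam question: which bonds change when fluoroketene and the aldehyde of thiophene react to a beta-lactone, and how is the barrier of that step to be read?

In the drawn reaction `O=[C:2]=[CH:1]F.c1csc([CH:8]=[O:3])c1>>O=[C:2]1[C@H:1](F)[C@@H:8](c2cccs2)[O:3]1`, fluorine and hydrogen sit on C1 of the ketene, and a thiophene ring and hydrogen sit on C8 of the aldehyde. The step drawn here, read from left to right, is a [2+2] cycloaddition of a ketene with a carbonyl compound to a beta-lactone.

In the ketene, C1 bears the fluorine and one hydrogen and is double-bonded to C2. C2 bears no hydrogen and is also double-bonded to an oxygen atom that carries no label. In the aldehyde, C8 bears one hydrogen, is double-bonded to O3, and is joined by a single bond to the thiophene ring at the ring carbon next to sulfur. That ring has five atoms, four carbons and the sulfur, and none of its bonds changes in the drawn reaction. Neither reactant has a stereocentre as drawn.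

Two new bonds join the two molecules. C1-C8 forms between the ketene carbon that bears fluorine and the aldehyde carbon. C2-O3 forms between the ketene carbon that bears the unlabelled oxygen and the aldehyde oxygen. C1-C2 drops to a single bond, and C8-O3 drops to a single bond. The unlabelled oxygen keeps its double bond to C2. Every atom of the two reactants is present in the product, and nothing is split off.

New in the product is a four-membered ring of C1, C8, O3 and C2. C2 is now a ring carbonyl carbon bonded to O3, and O3 is a ring oxygen between C2 and C8. C1 now bears fluorine, hydrogen, C2 and C8, while C8 bears the thiophene ring, hydrogen, O3 and C1. C1 and C8 are adjacent stereocentres, and one stereoisomer is drawn.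

Counted from the separated molecules; in this class two molecules meet at the saddle point; all at B3LYP-D3(BJ)/def2-SVP, geometries and harmonic frequencies too, as ideal gases at 298.15 K and 1 atm each. From electronic to Gibbs free energy a barrier adds three changes: zero-point energy, thermal enthalpy, and entropy times minus the temperature. A correction of +13.3 kcal/mol leads from 3.9 kcal/mol in electronic energy to 17.2 kcal/mol in free energy. The entropy term alone comes to +12.4 kcal/mol: at the saddle point two molecules move as one unit, and free motion has turned into vibration. Over 380 counted reactions of the class: a median of +14.2 kcal/mol, +13.6 kcal/mol to +15.1 kcal/mol for four in five; here it lies under that range. For a further reaction of the class: its electronic barrier plus 14.2 kcal/mol, margin 0.9 kcal/mol: enough in at least four of five counted reactions. For this reaction the sum is 18.1 kcal/mol, the computed barrier 17.2 kcal/mol: a gap of 0.9 kcal/mol, inside the margin; the margin is the longer of that range's two sides from the median, so a reaction beyond the end nearer the median can still lie inside it.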